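Take first what can be trusted without any calculation, the drawing: `COC(=O)[C:1](S(C)(=O)=O)=[N+:9]=[N-:8].C1[CH:6]=[CH:5]1>>COC(=O)[C@:1]1(S(C)(=O)=O)[N:9]=[N:8][C@@H:5]2C[C@H:6]12`. C1 bears an ester group and a methylsulfonyl group and is joined to N9, and N8 is the end of the diazo unit. C5 and C6 are the doubly bonded carbons of a three-membered ring, each with one hydrogen, and a methylene carbon closes that ring.

The step drawn here, read from left to right, is a 1,3-dipolar cycloaddition of a diazo compound to an alkene. Here partner A is `COC(=O)[C:1](=[N+:9]=[N-:8])S(C)(=O)=O`, which bears C1, N8 and N9, and partner B is `[CH:5]1=[CH:6]C1`, which bears C5 and C6. Two bonds must form, C1-C6 and N8-C5, and a five-membered ring closes. C1-N9 and C6-C5 each drop to a single bond. The drawing stops there: it gives neither the lengths of the new bonds at the saddle point, nor how far each has come, nor how high the climb is.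

What should the groups on C1 do? The forecaster reasoned that the ester and the methylsulfonyl group drained electron density from C1. It reasoned that the double bond of partner B would donate into the empty orbital of partner A. The forecaster judged the match between the partners good, and it inferred its barrier from that match. The forecaster reasoned that C6 would have to push past the two groups on C1, so C1-C6 should lag and stay long. The forecaster thought the electrophilic dipole would engage the alkene mainly through N8, so N8-C5 should be shorter and further along.

How long are the two bonds at the saddle point? The optimised structure has 2.31 Å for C1-C6 and 2.24 Å for N8-C5 at the transition state. The forecast of 2.40 Å for C1-C6 is 0.09 Å longer than the calculated value and counts as a hit. The forecast of 2.20 Å for N8-C5 is 0.04 Å shorter than the calculated value and counts as a hit. For scale, the path ends with C1-C6 at 1.51 Å at the product end of the path and N8-C5 at 1.45 Å.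

Is this a true saddle point, and what moves in it? The structure has a single imaginary frequency of 460i cm-1, and of the stretching of the two forming bonds in the imaginary mode, C1-C6 makes up 53%.

Lengths alone leave the progress open. Bond orders are Wiberg bond orders in the IAO basis and charges are IAO charges, at B3LYP-D3(BJ)/def2-SVP. How far has each forming bond come? C1-C6 has made 26% of its change in bond order at the transition state, and N8-C5 has made 27% of its change in bond order. The blind forecast that N8-C5 would be further along than C1-C6 at the transition state does not hold: at the transition state, N8-C5 and C1-C6 are about equally far along. Does that relation last along the whole path? Along the path C1-C6 and N8-C5 change together, and the path has a single stage.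

What of C1-N9 and C6-C5 at this point? The saddle point carries a C1-N9 bond order of 1.23 at the transition state and a C6-C5 bond order of 1.60. Where does that put the structure on the path? The transition state is early.

Only now can the height be asked for. Here the level is ωB97M-V/def2-TZVP//B3LYP-D3(BJ)/def2-SVP in the gas phase, energies are told in electronic energy and a barrier is measured from the complex of the two partners, save where something else is named. The calculation gives a barrier of 18.1 kcal/mol at ωB97M-V/def2-TZVP//B3LYP-D3(BJ)/def2-SVP in the gas phase, in electronic energy, above the complex of the two partners. The blind forecast of 10.0 kcal/mol for the barrier in electronic energy above the complex of the two partners at ωB97M-V/def2-TZVP//B3LYP-D3(BJ)/def2-SVP in the gas phase lies 8.1 kcal/mol under the calculated value.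

What does it cost to bend each partner into shape? The electronic distortion energy of partner B at B3LYP-D3(BJ)/def2-SVP in the gas phase, 5.6 kcal/mol, is smaller than that of partner A, 18.9 kcal/mol. How do those costs stand against the attraction between the bent partners? The 18.9 kcal/mol of electronic energy to distort partner A, the 5.6 kcal/mol of electronic energy to distort partner B and the electronic interaction energy of -18.5 kcal/mol between them add up to the barrier of 6.0 kcal/mol in electronic energy above the separated molecules at B3LYP-D3(BJ)/def2-SVP in the gas phase.

Which pair of frontier orbitals stands closer in energy? The gap from the HOMO of partner B to the LUMO of partner A at B3LYP-D3(BJ)/def2-SVP, 4.2 eV, is smaller than the gap from the HOMO of partner A to the LUMO of partner B at B3LYP-D3(BJ)/def2-SVP, 7.5 eV.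

Where does the step end? The path closes with a -53.5 kcal/mol reaction energy at ωB97M-V/def2-TZVP//B3LYP-D3(BJ)/def2-SVP in the gas phase, in electronic energy, between the minima at the two ends of the path.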